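Start with what you can read off the drawing, the groups on and next to the reacting atoms: `C[S:3]C1CC1.CC(C)[C:8](=[O:1])[O:5][OH:2]>>C[S@@:3](C1CC1)=[O:2].CC(C)[C:8]([OH:1])=[O:5]`. The step drawn here, read from left to right, is an oxidation of a sulfide or thiophene at sulfur by a peracid. Look at sulfur S3 in the sulfide `C[S:3]C1CC1`: it carries a methyl group and a cyclopropyl group, and no oxygen at all. Now turn to the peracid `CC(C)[C:8](=[O:1])[O:5][OH:2]`. What sits on C8? An isopropyl group, the doubly bonded O1 and the singly bonded O5. Next along the chain comes O2, joined to O5 on one side and to H2 on the other. Which atoms take part, then? Six of them: S3, O2, O5, C8, O1 and H2. The methyl, cyclopropyl and isopropyl groups stand on or next to these atoms, and their own bonds stay as drawn.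

What has to change to get from left to right? Compare the two sides atom by atom, and you can do this with nothing but the drawing. On the right, S3 holds O2, and its methyl and cyclopropyl groups stay bonded to it, so the S3-O2 bond forms. O2 has come off O5, so the O2-O5 bond breaks. O2 has also parted from its hydrogen: the O2-H2 bond breaks, and the former H2 now sits on O1, where the H2-O1 bond forms. That gives you two bonds that form and two that break. And what about C8? It keeps its isopropyl group and both of its oxygens, but those two oxygens have traded roles: O5-C8 rises to a double bond and C8-O1 drops to a single bond.

What do you have at the end? On one side stands the sulfoxide `C[S@:3](=[O:2])C1CC1`, with O2 as its one oxygen, drawn with a defined configuration at S3. On the other stands the carboxylic acid `CC(C)[C:8](=[O:5])[OH:1]`, with the former H2 on O1 and the isopropyl group still on C8. All of these changes are drawn as one step, from the two partners to the two products.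

Counted from the complex of the two partners, the energies are electronic, at B3LYP-D3(BJ)/def2-SVP in the gas phase; how far a bond has come is measured by the share made of its change in Wiberg bond order from end to end of the path. This step's barrier is 11.7 kcal/mol and its reaction energy -42.2 kcal/mol. At the saddle point S3-O2 measures 2.19 Å (bond order 0.42), H2-O1 measures 1.70 Å (bond order 0.12), O2-H2 measures 1.00 Å (bond order 0.74) and O2-O5 measures 1.81 Å (bond order 0.53). 24%: so far, on the mean, the four forming and breaking bonds have come at the saddle point; over 74 steps of the class, computed alike, the median is 26%, and the middle eight tenths run from 22% to 32%: this step lies inside that span. Of these steps the half with a reaction energy of -41.7 kcal/mol or under has its saddle points at a median of 24%, the other half at 28%: in this class the bonds have come less far at the saddle points of the more downhill steps; this step is of the more downhill half. Beside two other classes computed alike, from the most downhill on, each with its median reaction energy and the median of how far the bonds have come at its saddle points: this step's own class, 74 steps: -41.7 kcal/mol, 26%; 53 steps of the kind a [2+2] cycloaddition of a ketene with an alkene to a cyclobutanone: -28.4 kcal/mol, 41%; 175 steps of the kind a 1,5-shift of an acyl group between the two oxygens of an enol ester of a 1,3-dicarbonyl compound: +0.3 kcal/mol, 50%. On a next step of this step's class allow for 6 points to either side of the class's median: eight of ten or more of its steps lie within that; less far the more downhill that next step is. The def2-SVP basis is too small for the bonds of oxidised sulfur. For steps of this kind the more reliable ωB97M-V/def2-TZVP puts the reaction energy about 10 kcal/mol lower than B3LYP-D3(BJ)/def2-SVP does, which would make it about -52 kcal/mol for this step. At ωB97M-V/def2-TZVP the median reaction energy for this step's class would be about -52 kcal/mol in place of -41.7 kcal/mol.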